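`CC(C)CC(C)(C)[c:9]1[n:7][s:4][c:3](=O)[o:8]1`

Both reactants carry one ring, with C9, N7, S4, C3 and O8 in sequence around it and a carbonyl oxygen on C3. The isobutyl member is `CC(C)CC(C)(C)[c:9]1[n:7][s:4][c:3](=O)[o:8]1`: C9 bears a saturated quaternary carbon with two methyl groups and an isobutyl group. The dimethoxymethyl member is `COC(OC)C(C)(C)[c:9]1[n:7][s:4][c:3](=O)[o:8]1`: the quaternary carbon on C9 bears two methyl groups and a dimethoxymethyl group. The one change is thus a group on that quaternary carbon, which is bonded to the reacting atom C9; the quaternary carbon itself changes none of its bonds. The step for the isobutyl member is drawn as `CC(C)CC(C)(C)[c:9]1[n:7][s:4][c:3](=O)[o:8]1>>CC(C)CC(C)(C)[C:9]#[N+:7][S-:4].O=[C:3]=[O:8]`. In both members C9-O8 breaks and S4-C3 breaks, carbon dioxide leaves with C3 and O8, and C9, N7 and S4 remain as an open chain on the quaternary carbon.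

The forecaster assumed that any influence of the group on C9 would pass inductively through the one saturated carbon. The forecaster pictured positive charge building at the end of the chain that holds C9 and N7. An inductively withdrawing dimethoxymethyl group should slightly destabilize that charge, which would raise its barrier a little. The isobutyl group should donate mildly by polarization and should give a marginally lower barrier. The forecaster concluded that the two barriers would lie close enough to count as the same, with the isobutyl member marginally lower. Energies are given in electronic energy at ωB97M-V/def2-TZVP//B3LYP-D3(BJ)/def2-SVP in the gas phase, unless something else is named, and a barrier is counted from the reactant at its lowest located minimum. The blind forecast that the two barriers would come out about the same does not hold: the barrier in electronic energy above the reactant at its lowest located minimum at ωB97M-V/def2-TZVP//B3LYP-D3(BJ)/def2-SVP in the gas phase for the dimethoxymethyl member, 36.6 kcal/mol, is lower than that for the isobutyl member, 38.1 kcal/mol. On the width of the gap: the blind forecast of 0.5 kcal/mol for the gap between the two barriers in electronic energy above the reactant at its lowest located minimum at ωB97M-V/def2-TZVP//B3LYP-D3(BJ)/def2-SVP in the gas phase came out 1.0 kcal/mol too small. In the calculation, the barrier in electronic energy above the reactant at its lowest located minimum at ωB97M-V/def2-TZVP//B3LYP-D3(BJ)/def2-SVP in the gas phase of the dimethoxymethyl member lies 1.5 kcal/mol below that of the isobutyl member.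

C9-O8 is the breaking bond at the atom next to the varied group, and S4-C3 is the other breaking bond. These two are the bonds to ask about at the transition state. By bond order is meant the Wiberg bond order in the IAO basis, by charge the IAO charge, at B3LYP-D3(BJ)/def2-SVP. At the transition state of the isobutyl member, S4-C3 is less advanced than C9-O8, and C9-O8 is further along than S4-C3 at the transition state of the dimethoxymethyl member. On the position along the path, the transition state is late in both members. The two members are about the same in the mean share of their change in bond order that the two breaking bonds have made, the charge on C9, the charge on S4, the charge on C3, the charge on O8 and the synchronicity, all at the transition state. Where the step ends, the reaction energy in electronic energy between the separate, relaxed molecules of the two sides at ωB97M-V/def2-TZVP//B3LYP-D3(BJ)/def2-SVP in the gas phase for the isobutyl member, 21.9 kcal/mol, and that for the dimethoxymethyl member, 21.3 kcal/mol, are about the same. Finally, the barrier in electronic energy above the reactant at its lowest located minimum at B3LYP-D3(BJ)/def2-SVP in the gas phase for the isobutyl member, 31.9 kcal/mol, is higher than that for the dimethoxymethyl member, 30.0 kcal/mol.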